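How much does the barrier of this step depend on the level of theory, if the structures stay as they are?

The bonds that have to change can be read off the step as drawn, `FC(F)S[C:4]([O:9][CH2:1][CH:3]=[CH2:8])=[S:2]>>FC(F)S[C:4](=[O:9])[S:2][CH2:8][CH:3]=[CH2:1]`: S2-C8 forms and O9-C1 breaks. Start with the reactant. C4 has three neighbours: the sulfur that bears the difluoromethyl group, O9, and S2, to which it is double-bonded. O9 holds the allyl chain through C1, and that chain runs on through C3 to end in the C3-C8 double bond. In the product, the chain hangs on S2 by C8, and C1 is now the methylene end. C4-O9 rises to a double bond and S2-C4 drops to a single bond. Along the chain, C3-C8 drops to a single bond and C1-C3 rises to a double bond.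

As drawn, from left to right, this step is a concerted [3,3] rearrangement of an O-allylic thiono compound to the S-allylic thiolo compound.

At the saddle point, the reacting atoms S2, C4, O9, C1, C3 and C8 form a ring of six atoms, in a chair shape. The saddle point and the minima on both sides were optimised at B3LYP-D3(BJ)/def2-SVP in the gas phase. Two questions are open now. How high is the barrier, and what energy lies between reactant and product? And what do other levels give on these very structures?

Energies are given in electronic energy at B3LYP-D3(BJ)/def2-SVP in the gas phase, unless something else is named, and a barrier is counted from the reactant at its lowest located minimum. At the level of the geometry, the calculation arrives at a 22.3 kcal/mol barrier above the reactant at its lowest located minimum, in electronic energy at B3LYP-D3(BJ)/def2-SVP in the gas phase. For the overall step, it has a reaction energy of -13.7 kcal/mol between the reactant and the product, each at its lowest located minimum, in electronic energy at B3LYP-D3(BJ)/def2-SVP in the gas phase.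

Next comes a single point at B3LYP-D3(BJ)/6-31G(d), a level that differs from the geometry's own in its basis set alone. Here the step has a 20.6 kcal/mol barrier above the reactant at its lowest located minimum, in electronic energy at B3LYP-D3(BJ)/6-31G(d)//B3LYP-D3(BJ)/def2-SVP in the gas phase. Reactant and product are separated by a reaction energy of -13.4 kcal/mol between the reactant and the product, each at its lowest located minimum, in electronic energy at B3LYP-D3(BJ)/6-31G(d)//B3LYP-D3(BJ)/def2-SVP in the gas phase. Set against B3LYP-D3(BJ)/def2-SVP, B3LYP-D3(BJ)/6-31G(d)//B3LYP-D3(BJ)/def2-SVP lowers the barrier, counted from the reactant at its lowest located minimum, by 1.7 kcal/mol, both in electronic energy in the gas phase.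

A last single point on the same structures, with the basis set of the geometry's own level and another functional, gives the step a 25.9 kcal/mol barrier above the reactant at its lowest located minimum, in electronic energy at PBE0-D3(BJ)/def2-SVP//B3LYP-D3(BJ)/def2-SVP in the gas phase. Between reactant and product lies a reaction energy of -13.8 kcal/mol between the reactant and the product, each at its lowest located minimum, in electronic energy at PBE0-D3(BJ)/def2-SVP//B3LYP-D3(BJ)/def2-SVP in the gas phase. Set against B3LYP-D3(BJ)/def2-SVP, PBE0-D3(BJ)/def2-SVP//B3LYP-D3(BJ)/def2-SVP raises the barrier, counted from the reactant at its lowest located minimum, by 3.6 kcal/mol, both in electronic energy in the gas phase.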